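I start at the reactant end, where every bond is still as drawn. One partner is `N/[CH:9]=[CH:7]\[CH:3]=[CH2:6]`, a four-carbon chain with an amino group on C9. It has a double bond between C9 and C7, a single bond between C7 and C3, and a double bond between C3 and the methylene end C6. The other partner is `N[CH:1]=O`, an amide whose carbonyl carbon C1 carries the hydrogen H1.

Now the product, `N[C:1](=O)[CH:9](N)/[CH:7]=[CH:3]\[CH3:6]`. I compare atom by atom. C1 is now joined to C9. The former H1 now sits on C6, which has turned into a methyl group. I commit to the list. C9-C1 forms. C6-H1 forms. C1-H1 breaks. In the chain, C9-C7 drops to a single bond, C7-C3 rises to a double bond, and C6-C3 drops to a single bond. I count the atoms involved: C1, H1, C6, C3, C7, C9. At the transition state the reacting atoms form a ring of six atoms.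

What is open? Where on the path does the transition state lie? Does the hydrogen move while the carbon-carbon bond closes, or are there separate stages? How high is the barrier?

I need two conventions in place. On bonding, the bond orders are of Wiberg's kind, in the IAO basis. On energies, unless something else is named, an energy here is an electronic energy at B3LYP-D3(BJ)/def2-SVP in the gas phase, and a barrier is counted from the complex of the two partners.

I walk forward. I stop at a point on the reactant side and look at H1 between its two carbons, and at the gap between C9 and C1. 25% into the stretch of the path in which the bonds change, the electronic energy at B3LYP-D3(BJ)/def2-SVP in the gas phase stands at 33.0 kcal/mol above the complex of the two partners; C6-H1 is 1.68 Å long (bond order 0.14), C9-C1 is 2.38 Å long (0.10), C1-H1 is 1.13 Å long (0.76).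

Next I want the top of the path. In the calculation, the transition state comes at 39% of the stretch of the path in which the bonds change. By the measure of bond progress, judged by how far the bond changes have come, the transition state is central.

Which of the two new bonds has come further at that top? The computed bond orders say that at the transition state, C6-H1 is further along than C9-C1. And the hydrogen's old bond against its new one? There, C1-H1 and C6-H1 are about equally far along at the transition state.

Is there a pause anywhere between these changes? The computed profile says that along the path the bonds change in one stage.

I move on to the product side. The thing to look at now is the distance C9-C1, and where H1 stands relative to C1 and C6. 75% into the stretch of the path in which the bonds change, the electronic energy at B3LYP-D3(BJ)/def2-SVP in the gas phase stands at 19.6 kcal/mol above the complex of the two partners; C6-H1 is 1.11 Å long (bond order 0.90), C9-C1 is 2.01 Å long (0.65), C1-H1 is 1.94 Å long (0.05).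

That leaves the height. The path's own level gives a barrier of 42.7 kcal/mol in electronic energy above the complex of the two partners at B3LYP-D3(BJ)/def2-SVP in the gas phase. A single point on the same geometries gives a barrier of 48.5 kcal/mol in electronic energy above the complex of the two partners at ωB97M-V/def2-TZVP//B3LYP-D3(BJ)/def2-SVP in the gas phase.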